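`Fc1c(F)c(F)c([N:8]=[N+:2]=[N-:6])c(F)c1F.NC(=O)[CH:1]=[CH2:4]>>NC(=O)[C@@H:1]1[N:6]=[N:2][N:8](c2c(F)c(F)c(F)c(F)c2F)[CH2:4]1`

`C[N:8]=[N+:2]=[N-:6].NC(=O)[CH:1]=[CH2:4]>>C[N:8]1[N:2]=[N:6][C@H:1](C(N)=O)[CH2:4]1`

Taken from left to right as drawn, the one reaction is a 1,3-dipolar cycloaddition of an azide to an alkene and so is the other.

In the pentafluorophenyl member and the methyl member alike, the left-hand side holds one alkene partner, in which C1 and C4 are joined by a double bond; C4 is a methylene end and C1 carries a primary amide group. Beside it stands an organic azide, a chain of three nitrogens with N2 in the middle, N8 at one end and N6 at the other; N2 bears a positive formal charge and N6 a negative one. The right-hand side of each reaction is one molecule, built on a five-membered ring of N8, N2, N6, C1 and C4. Two bonds form: N8-C4 and N6-C1. C4-C1 drops to a single bond, and N8-N2 drops to a single bond as well. No pair of atoms bonded on the left-hand side comes apart, and the formal charges on N2 and N6 are gone. The one group that is changed stands on N8: a phenyl ring carrying five fluorine atoms in the pentafluorophenyl member, a methyl group in the methyl member. On the left-hand side this group is bonded to the azide end N8, an atom whose bonds change. On the right-hand side N8 is bonded to the group, N2 and C4, and C4 separates N8 from C1, the carbon bearing the amide group.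

Gas phase and electronic energy are common to the four reaction energies; lower means further towards the negative; at 1.0 kcal/mol or less apart, two reaction energies are too close to call; at neither level is a structure relaxed again: reactants and products stand as optimised at B3LYP-D3(BJ)/def2-SVP; for both members the reaction energy is taken between the separate, relaxed molecules of the two sides, right-hand side less left-hand side.

At M06-2X/def2-TZVP, -28.5 kcal/mol is computed as the reaction energy of the pentafluorophenyl member, -30.8 kcal/mol as that of the methyl member; the two differ by 2.3 kcal/mol, with the methyl member the lower.

The pentafluorophenyl member's reaction energy at ωB97M-V/def2-TZVP amounts to -32.0 kcal/mol, the methyl member's to -33.7 kcal/mol, so that the methyl member lies 1.7 kcal/mol lower.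

The difference, the methyl member's reaction energy less the pentafluorophenyl member's, is what a formal exchange would cost or give: the methyl member's reaction forwards together with the pentafluorophenyl member's backwards.

The step from M06-2X/def2-TZVP to ωB97M-V/def2-TZVP changes the reaction energy of the pentafluorophenyl member by -3.5 kcal/mol and that of the methyl member by -2.9 kcal/mol; the difference reads -2.3 kcal/mol at M06-2X/def2-TZVP and -1.7 kcal/mol at ωB97M-V/def2-TZVP and so changes by 0.6 kcal/mol.

For 490 pairs from 505 reactions of the class, a pair's difference changes by a median of 0.2 kcal/mol, against 3.4 kcal/mol for a reaction energy alone, both as sizes; in eight pairs out of ten the change is 0.4 kcal/mol or less; of 333 pairs with a lower member at M06-2X/def2-TZVP, that member is still the lower at ωB97M-V/def2-TZVP in 317, the other one in none, and the call is too close in 16; that count includes this pair.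

In the case of one more pair from this class, estimate the difference at ωB97M-V/def2-TZVP by the one at M06-2X/def2-TZVP; eight times out of ten the two lie within 0.4 kcal/mol; the lower member stays the lower in 317 of 333 pairs that can be ranked; for a single reaction energy the median shift is 3.4 kcal/mol, two times the difference's 0.2 kcal/mol or more; the counts compare one setting with the other and give no verdict on either level.

For this pair the rule is off by 0.6 kcal/mol, a miss outside the 0.4 kcal/mol that covers eight pairs in ten; the methyl member stays the lower member, at M06-2X/def2-TZVP and at ωB97M-V/def2-TZVP.

How often such an estimate holds was counted on some computed cases of the class; for further cases it may hold less often.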